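The forecaster could see the two drawn structures, the list of bonds that change, and the kind of calculation that was asked for; no energy, no length and no bond order lay before it. The reactant `[H]/[O+:2]=[C-:1]\[C:6](C)(N)[O:8]C` has C1 bonded to just two neighbours, the hydroxyl oxygen O2 and the carbon C6. C6 carries a methyl group, an amino group and a methoxy group, and the oxygen of that methoxy group is O8. In the product `C[O:8]/[C:1]([OH:2])=[C:6](/C)N` the methoxy group stands on C1, next to the hydroxyl group, and C6 keeps its methyl and amino groups. The bond C6-O8 breaks and the bond C1-O8 forms. C1 and C6 are neighbours, so the reacting atoms C1, C6 and O8 make up a ring of three atoms while the oxygen is on its way.

The forecaster pictured the step as the shift of the methoxy group onto a carbon with an empty orbital. It reasoned that positive charge would build on C6 as its bond to O8 stretched, and that the amino group there should stabilise this charge. The forecaster thought that a lone pair of O8 would be drawn toward C1 during the shift. It reasoned that donation from the hydroxyl oxygen O2 would compete for the same empty orbital, so that the barrier should not vanish. The forecaster argued that the help of the amino group and a strong gain in energy on the way to the alkene should keep the climb small. Because the step was expected to release much energy, the forecaster concluded that the transition state would come early. The old bond to C6 was expected to be stretched only moderately there, and the new bond to C1 was expected to be still long.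

The geometry comes first. In the optimised reactant the migrating oxygen is bound by C6-O8 at 1.45 Å at the reactant end of the path. The saddle point has C6-O8 at 1.99 Å at the transition state. On this distance, the forecast of 1.70 Å for C6-O8 is 0.29 Å shorter than the calculated value. The other side of the three-atom ring shows C1-O8 at 1.66 Å, and the finished bond appears as C1-O8 at 1.37 Å at the product end of the path. The blind forecast of 2.05 Å for C1-O8 at the transition state is 0.39 Å longer than the calculated value.

How far each bond has come is a matter of bond orders, and here charges are IAO charges and bond orders are Wiberg bond orders in the IAO basis, at B3LYP-D3(BJ)/def2-SVP. The calculation finds C6-O8 with a bond order of 0.28 at the transition state and C1-O8 with a bond order of 0.65. Counted as shares of the whole change, C6-O8 stands at 72% of its change in bond order, and C1-O8 stands at 62% of its change in bond order. For the pair, the two forming and breaking bonds have made 67% of their change in bond order on average. As to the place of the saddle point on the path, the blind forecast that the transition state would be early does not hold: the transition state is late.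

The energies remain. Throughout, energies are given in electronic energy at ωB97M-V/def2-TZVP//B3LYP-D3(BJ)/def2-SVP in the gas phase, unless something else is named, and a barrier is counted from the minimum at the reactant end of the path. Between reactant and product the calculation gives a reaction energy in electronic energy between the minima at the two ends of the path at ωB97M-V/def2-TZVP//B3LYP-D3(BJ)/def2-SVP in the gas phase that comes to -49.9 kcal/mol. The climb to the saddle point comes out as a 20.6 kcal/mol barrier in electronic energy above the minimum at the reactant end of the path at ωB97M-V/def2-TZVP//B3LYP-D3(BJ)/def2-SVP in the gas phase. For this quantity, the blind forecast of 13.0 kcal/mol for the barrier in electronic energy above the minimum at the reactant end of the path at ωB97M-V/def2-TZVP//B3LYP-D3(BJ)/def2-SVP in the gas phase lies 7.6 kcal/mol under the calculated value.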